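`N#CC[C:1]1([F:2])[N:3]=[N:5]1>>N#CC[C:1][F:2].[N:3]#[N:5]`

`COC(=O)CC[C:1]1(F)[N:3]=[N:5]1>>COC(=O)CC[C:1]F.[N:3]#[N:5]`

One class holds both reactions shown: taken from left to right as drawn, either one is a loss of dinitrogen from a diazirine to a carbene.

The single change between the two structures is one group on the side chain: a cyano group in the cyano member, a (methoxycarbonyl)methyl group in the (methoxycarbonyl)methyl member. On the left-hand side of each reaction stands one molecule with a three-membered ring made of C1, N3 and N5, and a double bond between N3 and N5. C1 is the ring carbon, and it carries a fluorine and the side chain. On the right-hand side stand two separate molecules. One is the carbene, where C1 is bonded to the fluorine and the side chain alone. The other is dinitrogen, made of N3 and N5. The bonds that are gone are C1-N3 and C1-N5, in both members, and the ring is gone with them. What the right-hand side has and the left-hand side has not is the triple bond between N3 and N5. The changed group sits further off from the atoms whose bonds change. It hangs on the methylene carbon bonded to C1. One carbon stands between the group and C1, on the left-hand side and on the right-hand side alike.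

One definition serves both members: right-hand side less left-hand side, taken between the separate, relaxed molecules of the two sides; the same structures, those optimised in the gas phase, are used in both media; reaction energies are ranked with their signs, the more negative being the lower, and not ranked at 1.0 kcal/mol or less apart; only the medium changes; the reaction energies stay electronic and at B3LYP-D3(BJ)/def2-SVP. In the gas phase the reaction energy of the cyano member is 12.1 kcal/mol and that of the (methoxycarbonyl)methyl member 13.4 kcal/mol, so that the cyano member lies 1.3 kcal/mol lower. For the reaction energy in a conductor-like polarizable continuum model of toluene the calculation returns 11.2 kcal/mol for the cyano member and 12.6 kcal/mol for the (methoxycarbonyl)methyl member, so that the cyano member lies 1.4 kcal/mol lower. Subtracting the cyano member's reaction energy from the (methoxycarbonyl)methyl member's gives the energy of a formal exchange: the (methoxycarbonyl)methyl member's reaction forwards, the cyano member's backwards. As the medium changes, the cyano member's reaction energy shifts by -0.9 kcal/mol, the (methoxycarbonyl)methyl member's by -0.8 kcal/mol; the difference between the two changes by 0.1 kcal/mol, from +1.3 kcal/mol to +1.4 kcal/mol. From 57 reactions of this class 75 pairs were formed and counted: signs aside, the median is 0.9 kcal/mol for a reaction energy's shift and 0.1 kcal/mol for a difference's change, and 0.3 kcal/mol bounds the change in eight pairs out of ten; for the 55 pairs that can be ranked in the gas phase, the ranking in the conductor-like model of toluene is the same in 54, reversed in none and too close to call in 1; that count includes this pair. Given a further pair from this class, the difference in the gas phase is kept as the estimate in the conductor-like model of toluene, with 0.3 kcal/mol either way covering eight cases out of ten; the ranking is kept in 54 of 55 ranked pairs; for a single reaction energy the median shift is 0.9 kcal/mol, two times the difference's 0.1 kcal/mol or more; the counts compare one setting with the other and give no verdict on the continuum model. This pair's own difference changes by 0.1 kcal/mol between the two settings, within the rule's 0.3 kcal/mol; and the cyano member keeps the lower reaction energy from the gas phase to the conductor-like model of toluene.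

How often such an estimate holds was counted on some computed cases of the class; for further cases it may hold less often.

The gas-phase reaction energies are better taken from ωB97M-V/def2-TZVP, which on the same geometries gives +5.9 kcal/mol for the cyano member and +7.2 kcal/mol for the (methoxycarbonyl)methyl member.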